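On the pyrone, `C[c:9]1[cH:6][cH:4]c(=O)o[cH:5]1`, C4 carries a hydrogen and is bonded to the ring's carbonyl carbon, while C5 carries a hydrogen, is bonded to the ring oxygen, and has as its other neighbour C9, which bears a methyl group. On the alkyne, `CS[C:7]#[C:2]C`, C7 carries a methylthio group, bonded through sulfur, and C2 carries a methyl group. The product is `CS[C:7]1=[C:2](C)[C@H:4]2C(=O)O[C@@H:5]1[C:9](C)=[CH:6]2`. The step drawn here, read from left to right, is a Diels-Alder reaction of a 2-pyrone with an alkyne. Two bonds are new on the product side: C4-C2 and C5-C7. No link between two atoms is gone altogether. C4-C6 drops to a single bond, and C9-C5 drops to a single bond. C6-C9 rises to a double bond, with a hydrogen on C6 and the methyl group on C9. The C2-C7 triple bond of the alkyne is a double bond in the product. C4 now has four neighbours: its hydrogen, C2, C6 and the carbonyl carbon. C5 has its hydrogen, the ring oxygen, C7 and C9. The product is a bicycle with C4 and C5 as bridgeheads, linked by three bridges: C2-C7, C6-C9, and the carbonyl carbon with the ring oxygen. By reaction energy is meant the difference between the separate, relaxed molecules of the two sides; the energies are electronic, in the gas phase; both levels are run on one set of geometries, from B3LYP-D3(BJ)/def2-SVP. This step's reaction energy is -28.6 kcal/mol at B3LYP/def2-SVP and -39.3 kcal/mol at B3LYP-D3(BJ)/def2-SVP: the reaction energy shifts by -10.7 kcal/mol. In this class, with 389 steps counted, shifts run from -10.6 kcal/mol to -7.8 kcal/mol in eight cases of ten, with a median of -9.0 kcal/mol; this step, one of those counted, lies under that span. For a further step of this class, the reaction energy at B3LYP-D3(BJ)/def2-SVP is estimated as the one at B3LYP/def2-SVP less 9.0 kcal/mol, with a margin of 1.6 kcal/mol, as far as that span reaches from the median; the margin is on the shift between the two levels alone, not on how accurate either level is. Worked on this step, -28.6 kcal/mol less 9.0 kcal/mol makes -37.6 kcal/mol; the value computed at B3LYP-D3(BJ)/def2-SVP is -39.3 kcal/mol, 1.7 kcal/mol away, outside the margin.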